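The frontier orbital energies of the two molecules in `C[C:3]#[CH:1].CC[S:5][OH:8]>>CC[S@@:5](/[CH:1]=[CH:3]/C)=[O:8]` make a natural starting point, and partner A is `[CH:1]#[C:3]C`, which bears C1 and C3, and partner B is `CC[S:5][OH:8]`, which bears H8, S5 and O8. Partner A brings the HOMO of partner A at -7.3 eV at B3LYP-D3(BJ)/def2-SVP and the LUMO of partner A at 1.3 eV at B3LYP-D3(BJ)/def2-SVP. Partner B brings the HOMO of partner B at -6.1 eV at B3LYP-D3(BJ)/def2-SVP and the LUMO of partner B at -0.1 eV at B3LYP-D3(BJ)/def2-SVP. Which pairing of a filled orbital on one partner with an empty orbital on the other is the closer? The gap from the HOMO of partner A to the LUMO of partner B at B3LYP-D3(BJ)/def2-SVP, 7.2 eV, and the gap from the HOMO of partner B to the LUMO of partner A at B3LYP-D3(BJ)/def2-SVP, 7.4 eV, are about the same.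

As drawn, from left to right, this step is a syn addition of a sulfenic acid to an alkyne over five centres, giving the vinyl sulfoxide.

In the drawing, H8 moves from O8 to C3, and S5 joins C1. Two bonds form, C3-H8 and C1-S5, and one breaks, O8-H8, while C3-C1 drops to a double bond and S5-O8 rises to a double bond. C3 carries the methyl group, C1 carries a hydrogen of its own, and S5 carries the ethyl group. Three questions stand open: how far each of these bonds has come at the saddle point, whether the two bonds to H8 change in concert, and which partner gives up electrons.

Here by bond order is meant the Wiberg bond order in the IAO basis, by charge the IAO charge, at B3LYP-D3(BJ)/def2-SVP. The optimised saddle point has lengths of 1.46 Å for C3-H8 and 2.34 Å for C1-S5 and 1.16 Å for O8-H8 at the transition state, with a single imaginary frequency of 869i cm-1. On the hydrogen's side, C3-H8 has made 37% of its change in bond order at the transition state, and O8-H8 has made 38% of its change in bond order. O8-H8 and C3-H8 are about equally far along at the transition state. Along the path O8-H8 and C3-H8 change together, and along the path the bonds change in one stage. For the new bond at sulfur, C1-S5 has made 47% of its change in bond order at the transition state. The transition state is central, with a synchronicity of 0.92 at the transition state.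

Which partner gives up electrons on the way to this point? Partner B has given up 0.17 e of charge at the transition state, and partner A has taken up 0.17 e of charge at the transition state.

For the energies that remain, the setting, unless another is named: enthalpy, ωB97M-V/def2-TZVP//B3LYP-D3(BJ)/def2-SVP, the gas phase, with a barrier measured from the separated molecules. What does it cost to bend each partner into shape? The electronic distortion energy of partner A at B3LYP-D3(BJ)/def2-SVP in the gas phase, 19.4 kcal/mol, and that of partner B, 18.8 kcal/mol, are about the same. Set against that cost is an electronic interaction energy of -26.8 kcal/mol between the two distorted partners at the transition state at B3LYP-D3(BJ)/def2-SVP in the gas phase. How high, then, is the step? The climb comes out as a 15.3 kcal/mol barrier at ωB97M-V/def2-TZVP//B3LYP-D3(BJ)/def2-SVP in the gas phase, in enthalpy, above the separated molecules. The path ends with a reaction energy of -27.9 kcal/mol at ωB97M-V/def2-TZVP//B3LYP-D3(BJ)/def2-SVP in the gas phase, in enthalpy, between the separate, relaxed molecules of the two sides.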